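The forecaster saw the structures of the step and no number of the calculation. It saw no energy, no length and no charge. The reaction as drawn is `COc1cccc(/[CH:2]=[N+:6](/C)[O-:4])c1.FC(F)[C:9]#[CH:5]>>COc1cccc([C@@H:2]2[N:6](C)[O:4][CH:5]=[C:9]2C(F)F)c1`.

The step drawn here, read from left to right, is a 1,3-dipolar cycloaddition of a nitrone to an alkyne.

Partner A is `COc1cccc(/[CH:2]=[N+:6](/C)[O-:4])c1`, which bears C2, O4 and N6, and partner B is `[CH:5]#[C:9]C(F)F`, which bears C5 and C9. Partner A carries a formal positive charge on N6 and a formal negative charge on O4. C2 bears the methoxyphenyl ring. In partner B, C9 bears the difluoromethyl group and C5 bears only hydrogen. Two bonds form, C2-C9 and O4-C5, so a ring closes. That ring holds five atoms: C2, N6, O4, C5 and C9. C2-N6 drops to a single bond, and C5-C9 drops from a triple to a double bond.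

What should the transition state look like? The forecaster reasoned that O4 would be the reactive end of partner A. It expected the bond from O4 to the unsubstituted C5 to be the shorter one. The forecaster thought that C2-C9 should be the longer one, because it would join two substituted centres. The forecaster judged that both forming bonds would still be stretched and the alkyne only partly bent. It concluded that the transition state would be early.

How high should the climb be? The forecaster reasoned that the alkyne would have to bend out of its linear shape. It thought that the difluoromethyl group would activate the alkyne less than a carbonyl group would. It assumed that the aryl group would stabilise the dipole. From these points the forecaster inferred a single figure for the barrier above the complex of the two partners.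

Now to the calculation, and first to the kind of path. The path has a single stage, and the saddle point on it has a single imaginary frequency of 401i cm-1.

How long are the forming bonds there? The optimised structure has a C2-C9 distance of 2.25 Å at the transition state. The forecast of 2.30 Å for C2-C9 proved 0.05 Å too long, which counts as a hit. The other forming bond comes in with an O4-C5 distance of 2.00 Å. The forecast of 2.15 Å for O4-C5 proved 0.15 Å too long, which counts as a hit. The product minimum has a C2-C9 distance of 1.51 Å at the product end of the path and an O4-C5 distance of 1.35 Å.

How far have the bonds come? By bond order is meant the Wiberg bond order in the IAO basis, by charge the IAO charge, at B3LYP-D3(BJ)/def2-SVP. The calculation finds C2-C9 with a bond order of 0.29 at the transition state and O4-C5 with a bond order of 0.38. Among the bonds already present in the partners, it has C2-N6 with a bond order of 1.36, C9-C5 with a bond order of 2.45 and N6-O4 with a bond order of 1.20. C2-C9 has made 30% of its change in bond order, and O4-C5 has made 33% of its change in bond order. On average the two forming bonds stand at 31% of their change in bond order, with a synchronicity of 0.94 at the transition state. The blind forecast that the transition state would be early holds: the saddle point is early.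

Which way does charge move on the way up? Partner A has given up 0.09 e of charge at the transition state, and partner B has taken up 0.09 e of charge at the transition state. On the oxygen, the path runs from O4 with a charge of -0.51 e at the reactant end of the path to O4 with a charge of -0.41 e at the transition state. On the alkyne, it runs from C9 with a charge of -0.08 e at the reactant end of the path to C9 with a charge of -0.15 e at the transition state.

Energies come next. The setting, unless another is named: electronic energy, ωB97M-V/def2-TZVP//B3LYP-D3(BJ)/def2-SVP, the gas phase, with a barrier measured from the complex of the two partners. Which pair of frontier orbitals stands closest? The calculation places the HOMO of partner A at -5.6 eV at B3LYP-D3(BJ)/def2-SVP and the LUMO of partner B at -0.1 eV at B3LYP-D3(BJ)/def2-SVP. The gap from the HOMO of partner B to the LUMO of partner A at B3LYP-D3(BJ)/def2-SVP, 7.1 eV, is larger than the gap from the HOMO of partner A to the LUMO of partner B at B3LYP-D3(BJ)/def2-SVP, 5.5 eV.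

What does each partner pay to reach its shape at the saddle point? The electronic distortion energy of partner B at B3LYP-D3(BJ)/def2-SVP in the gas phase, 11.1 kcal/mol, is smaller than that of partner A, 16.0 kcal/mol. Set against that cost stands an electronic interaction energy of -20.3 kcal/mol between the two distorted partners at the transition state at B3LYP-D3(BJ)/def2-SVP in the gas phase.

What does the whole step release? The two ends of the path are separated by a reaction energy of -45.1 kcal/mol between the minima at the two ends of the path, in electronic energy at ωB97M-V/def2-TZVP//B3LYP-D3(BJ)/def2-SVP in the gas phase.

And the height of the climb? With the saddle point and the minima on both sides kept as optimised at B3LYP-D3(BJ)/def2-SVP, the barrier in electronic energy above the complex of the two partners in the gas phase comes to 15.2 kcal/mol at B3LYP-D3(BJ)/def2-SVP, 15.7 kcal/mol at M06-2X/6-31G(d), 13.1 kcal/mol at PBE0-D3(BJ)/def2-SVP, 19.8 kcal/mol at ωB97X-D/def2-TZVP and 17.4 kcal/mol at ωB97M-V/def2-TZVP. The blind forecast of 15.5 kcal/mol for the barrier in electronic energy above the complex of the two partners at ωB97M-V/def2-TZVP//B3LYP-D3(BJ)/def2-SVP in the gas phase proved 1.9 kcal/mol too low, which counts as a hit.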